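`C[C:3]1(C)[N:7]=[N:4][C:2](CC(F)F)(CC(F)F)[S:9]1`

C3-N7 and N4-C2 are the two bonds at stake in `C[C:3]1(C)[N:7]=[N:4][C:2](CC(F)F)(CC(F)F)[S:9]1>>C[C:3](C)=[S+:9][C-:2](CC(F)F)CC(F)F.[N:7]#[N:4]`. The step drawn here, read from left to right, is a loss of dinitrogen from a 2,5-dihydro-1,3,4-thiadiazole to a reactive thiocarbonyl ylide, which goes on to a thiirane in the Barton-Kellogg olefination. Both of these bonds break, and no pair of atoms that is unbonded on the left is joined on the right. The reactant `C[C:3]1(C)[N:7]=[N:4][C:2](CC(F)F)(CC(F)F)[S:9]1` is a five-membered ring of two carbons, two nitrogens and one sulfur. Within it, S9 links C3 and C2, while N7 is bonded to C3, N4 is bonded to C2, and N7-N4 is drawn as a double bond. Each ring carbon carries two substituents outside the ring. On C3 these are two methyl groups. On C2 they are two identical difluoroethyl chains, each attached through its methylene carbon and ending in a carbon that bears two fluorine atoms and one hydrogen. The sulfur-containing product `C[C:3](C)=[S+:9][C-:2](CC(F)F)CC(F)F` is an open chain with S9 between C3 and C2. In this product C3-S9 rises to a double bond. S9 carries a formal positive charge and C2 a formal negative charge, and each of C3 and C2 has three bonded neighbours. The other product `[N:7]#[N:4]` is dinitrogen, a neutral molecule of N7 and N4 alone, with N7-N4 drawn as a triple bond. The energies are electronic, in the gas phase; the geometries come from B3LYP-D3(BJ)/def2-SVP and stay the same at both levels; reaction energies are differences between the separate, relaxed molecules of the two sides. From B3LYP/def2-SVP to B3LYP-D3(BJ)/def2-SVP this step's reaction energy goes from 10.4 kcal/mol to 16.5 kcal/mol; that is a shift of +6.1 kcal/mol. Among the 31 steps counted for this class, the shift has its median at +5.2 kcal/mol; +3.3 kcal/mol to +6.1 kcal/mol holds eight of ten; this step, one of those counted, lies at the upper end of that span. On a further step of the class, add 5.2 kcal/mol to its reaction energy at B3LYP/def2-SVP to estimate the one at B3LYP-D3(BJ)/def2-SVP, usually to within 1.9 kcal/mol (how far the span above reaches from its median); such a margin covers the move from one level to the other and says nothing of the error left at the second. For this step the rule yields 10.4 kcal/mol plus 5.2 kcal/mol, that is 15.6 kcal/mol; the value computed at B3LYP-D3(BJ)/def2-SVP is 16.5 kcal/mol; 0.9 kcal/mol apart, inside the margin.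

How often such an estimate holds was counted on some computed cases of the class; for further cases it may hold less often.

On the same geometries the more reliable ωB97M-V/def2-TZVP gives this step a reaction energy of +11.8 kcal/mol.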